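`C=[C:8]([O:3]C)/[C:9](N)=[CH:4]\C`

A methoxy group sits on C8 through its oxygen O3, and C8 also carries a terminal methylene group by a double bond. Its neighbour C9 bears an amino group and is double-bonded to C4, which holds one hydrogen and a methyl group. The molecule is an open-chain diene with the methoxy and amino groups on its two inner carbons. The step as drawn is `C=[C:8]([O:3]C)/[C:9](N)=[CH:4]\C>>C=[C:8]=[C:9](N)[C@H:4](C)[O:3]C`. The steps of one class all share one pattern of changing bonds between the same elements; in this step a carbon-oxygen bond forms, a carbon-oxygen bond breaks, a carbon-carbon single bond becomes a double bond and a carbon-carbon double bond becomes a single bond; the members are steps that start from one molecule, taken from two public data sets and computed anew. In the steps of one class the same bonds change and the same ones share an atom; the members have at most 10 non-hydrogen atoms.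

Which bonds change, and between which atoms? The methoxy group shifts from C8 to C4 within the molecule: C8-O3 breaks and C4-O3 forms. C9-C4 drops to a single bond, and C8-C9 rises to a double bond. At the saddle point the reacting atoms C4, O3, C8 and C9 form a ring of four atoms.

What is new in the product? It is an allene: C8 now stands between two double bonds and bears no oxygen. C9, at the end of the allene, bears the amino group. C4 is now a stereocentre with the configuration as drawn, bearing the methoxy group, a methyl group and one hydrogen.

Barriers from the minimum at the reactant end of the path, in electronic energy, in the gas phase, on geometries optimised at B3LYP-D3(BJ)/def2-SVP. This step's barrier reads 80.4 kcal/mol at B3LYP-D3(BJ)/def2-SVP and 80.6 kcal/mol at ωB97M-V/def2-TZVP, a move by +0.2 kcal/mol. Over 302 steps of the class, computed alike, that change has a median of +0.7 kcal/mol; its middle eight tenths run from -1.5 kcal/mol to +4.4 kcal/mol: this step lies inside that span. A median move of +0.7 kcal/mol is less than the scatter around it: the allowance counts for more than the median; the barrier at ωB97M-V/def2-TZVP of a next step computed alike is estimated by its barrier at B3LYP-D3(BJ)/def2-SVP with the class's median added, give or take 3.7 kcal/mol: in the class itself that held for eight of ten or more of the steps. With nothing added this step's barriers at B3LYP-D3(BJ)/def2-SVP and at ωB97M-V/def2-TZVP lie 0.2 kcal/mol apart; once the median is added the distance is 0.5 kcal/mol (the sum: 81.1 kcal/mol): within the allowance; here the barrier at B3LYP-D3(BJ)/def2-SVP taken as it is lies nearer than the sum. This step is one of the 302 steps counted.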